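`Cl[C:1]#[N+:9][N-:6]c1ccccc1.COC(=O)C[C:8]#[CH:2]`

The ring in which the bonds change holds five atoms: C1, N9 and N6 from one reactant, C2 and C8 from the other. As drawn, the reaction is `Cl[C:1]#[N+:9][N-:6]c1ccccc1.COC(=O)C[C:8]#[CH:2]>>COC(=O)C[c:8]1[n:6](-c2ccccc2)[n:9][c:1](Cl)[cH:2]1`. As drawn, from left to right, this step is a 1,3-dipolar cycloaddition of a nitrile imine to an alkyne. In `Cl[C:1]#[N+:9][N-:6]c1ccccc1` the chain starts at C1, which carries the chlorine atom and is triply bonded to N9; N9 bears a formal positive charge and is bonded to N6, which bears a formal negative charge and the phenyl group. In `COC(=O)C[C:8]#[CH:2]` the triple bond joins C8 to the terminal carbon C2, which keeps its hydrogen, and C8 carries the methylene group that leads to the methyl ester. Two bonds form, C1-C2 and N6-C8, and they close the ring. Each new bond joins one end of the three-atom chain to one end of the triple bond. In `COC(=O)C[c:8]1[n:6](-c2ccccc2)[n:9][c:1](Cl)[cH:2]1` the chlorine atom stands on C1, the phenyl group on N6, the methylene group on C8 and the hydrogen on C2, with N9 between C1 and N6. C1-N9, N9-N6 and C2-C8 remain ring bonds, and none of them breaks.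

Two conventions apply from here on. Unless something else is named, an energy here is an electronic energy at B3LYP-D3(BJ)/def2-SVP in the gas phase and a barrier is counted from the complex of the two partners. The bond orders are of Wiberg's kind, in the IAO basis and the charges are IAO charges.

Where along the path does the transition state lie? The transition state is reached at 15% of the stretch of the path in which the bonds change. C1 with C2 and N6 with C8 are the pairs to look at there: at 15% of the stretch of the path in which the bonds change, the electronic energy at B3LYP-D3(BJ)/def2-SVP in the gas phase is 5.6 kcal/mol above the complex of the two partners, with C1-C2 at 2.29 Å (bond order 0.21), N6-C8 at 2.67 Å (0.12). The computed climb comes to a barrier of 5.6 kcal/mol at B3LYP-D3(BJ)/def2-SVP in the gas phase, in electronic energy, above the complex of the two partners. The calculation also yields a barrier of 8.5 kcal/mol at ωB97M-V/def2-TZVP//B3LYP-D3(BJ)/def2-SVP in the gas phase, in electronic energy, above the complex of the two partners. How far has the change in the two forming bonds come at this point? At the transition state the two forming bonds stand, on average, at 13% of their change in bond order; under 40% counts as early and over 60% as late, so it is early; the per cent of the stretch measures something else, the place on the way.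

Do C1-C2 and N6-C8 change together or one after the other? Along the path N6-C8 lags behind C1-C2. Along the same stretch, C1-C2 is half changed at 37% of the stretch of the path in which the bonds change, and N6-C8 is half changed at 61% of that stretch. The path runs in one stage.

C1-C2 and N6-C8 are again the bonds to look at: at 97% of the stretch of the path in which the bonds change, the electronic energy at B3LYP-D3(BJ)/def2-SVP in the gas phase is 87.7 kcal/mol below the complex of the two partners, with C1-C2 at 1.44 Å (bond order 1.23), N6-C8 at 1.49 Å (1.13). The path goes on beyond the point at 97% of that stretch: the energy there is still 18.6 kcal/mol above the minimum at the product end of the path. The calculation gives a -106.3 kcal/mol reaction energy at B3LYP-D3(BJ)/def2-SVP in the gas phase, in electronic energy, between the minima at the two ends of the path.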